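In `C/[N+:1]([O-:6])=[CH:8]/C#N.C/[CH:4]=[N:3]/C>>C[N:1]1[O:6][C@H:4](C)[N:3](C)[C@@H:8]1C#N`, C8-N3 and O6-C4 have to be made, but what has to be broken, and what is each molecule on the two sides?

As drawn, from left to right, this step is a 1,3-dipolar cycloaddition of a nitrone to an imine. C8-N3 is a new bond, and O6-C4 is a new bond. Nothing is severed outright in the drawing. C8-N1 drops to a single bond, and N3-C4 drops to a single bond. The left side holds two molecules. The nitrone is `C/[N+:1]([O-:6])=[CH:8]/C#N`: N1 carries a methyl group and a formal positive charge, O6 is bonded to N1 and carries a formal negative charge, and C8, double-bonded to N1, carries one hydrogen and a cyano group. The imine is `C/[CH:4]=[N:3]/C`: C4 carries one hydrogen and a methyl group and is double-bonded to N3, which carries a methyl group. The right side holds one molecule, `C[N:1]1[O:6][C@H:4](C)[N:3](C)[C@@H:8]1C#N`, a ring of five atoms with no formal charges. The ring runs N1, O6, C4, N3, C8 and back to N1. C4 and C8 are stereocentres in the product, each drawn with a defined configuration.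

The energies are electronic, in the gas phase; reaction energies are differences between the separate, relaxed molecules of the two sides; both levels are run on one set of geometries, from B3LYP-D3(BJ)/def2-SVP. This step's reaction energy is -18.1 kcal/mol at B3LYP-D3(BJ)/def2-SVP and -11.3 kcal/mol at B3LYP-D3(BJ)/def2-TZVP; the shift is +6.8 kcal/mol. In this class, with 73 steps counted, the shift has a median of +7.7 kcal/mol, eight of ten from +6.9 kcal/mol to +9.6 kcal/mol; this step is among those counted and lies under that span. With a further step of this class in hand, its reaction energy at B3LYP-D3(BJ)/def2-SVP plus 7.7 kcal/mol stands for the one at B3LYP-D3(BJ)/def2-TZVP, give or take 1.9 kcal/mol, that span's farthest reach from its median; such a margin covers the move from one level to the other and says nothing of the error left at the second. Applied to this step, the rule turns -18.1 kcal/mol into -10.4 kcal/mol (plus 7.7 kcal/mol), against -11.3 kcal/mol at B3LYP-D3(BJ)/def2-TZVP, 0.9 kcal/mol away, inside the margin; since the margin is the span's longer side, a step beyond the end nearer the median can still lie inside it. B3LYP-D3(BJ)/def2-TZVP puts this step's reaction energy too high: on the same geometries ωB97M-V/def2-TZVP gives -24.0 kcal/mol.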